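Let us start with what is on the board. The reactant `[O:1]=[C:8]1[CH2:3][CH:2]=[C:7](c2cccc(F)c2)[CH2:9]1` is a five-membered ring with a ketone and one ring double bond. The carbonyl carbon C8, which bears O1, sits between two methylene groups, C3 and C9. Around the ring, C3 is attached to C2 and C9 is attached to C7. C2 and C7 share the double bond, and C7 carries the fluorophenyl ring.

Across the arrow we have carbon monoxide, `[C-:8]#[O+:1]`, and the diene `[CH2:3]=[CH:2][C:7](=[CH2:9])c1cccc(F)c1`. Reading the two sides against each other, we see that C3-C8 and C9-C8 break and that C8 leaves with O1. C3-C2 rises to a double bond, C7-C9 rises to a double bond, C8-O1 rises to a triple bond, and C2-C7 drops to a single bond. The fluorophenyl ring stays on C7.

What should we make of this from the structures alone? The forecaster reasoned that cleaving two carbon-carbon bonds next to a carbonyl would be costly. It reasoned that the electronic driving force would be weak, so both bonds would be stretched considerably at the saddle point. The transition state should sit roughly midway, with both bonds partly broken. The forecaster argued that the two bonds to C8 would differ. It reasoned, mistakenly, that stretching C9-C8 would let the character developing at C9 spread into the aryl-alkene system; that character can reach C2 but not the aryl ring, which sits on the middle carbon of the allyl unit. It thought that stretching C3-C8 would put that character on C3, which it wrongly took to be allylic only through C2; in fact character at C3 can also spread through C7 into the aryl ring. The forecaster concluded that C9-C8 would run ahead of C3-C8. It assumed that both bonds would have to loosen before the pi system could relax, and that the path would therefore run in one stage.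

Before we walk the path, we fix our terms. The level is B3LYP-D3(BJ)/def2-SVP in the gas phase and the energies are given in electronic energy, unless something else is named; a barrier is counted from the minimum at the reactant end of the path. Bond orders are Wiberg bond orders in the IAO basis and charges are IAO charges.

Our eyes stay on the two bonds to C8, their lengths and their orders, as we go from the reactant end toward the product end. At 2% of the stretch of the path in which the bonds change the electronic energy at B3LYP-D3(BJ)/def2-SVP in the gas phase is 18.0 kcal/mol above the minimum at the reactant end of the path, with C3-C8 at 1.63 Å (bond order 0.89), C9-C8 at 1.57 Å (0.92).

The next thing to look at is the top of the climb. Where along the stretch does it lie? The transition state comes at 52% of the stretch of the path in which the bonds change. At the saddle point we look again at the same two bonds, with the energy beside them. At 52% of the stretch of the path in which the bonds change the electronic energy at B3LYP-D3(BJ)/def2-SVP in the gas phase is 54.6 kcal/mol above the minimum at the reactant end of the path, with C3-C8 at 2.18 Å (bond order 0.38), C9-C8 at 2.07 Å (0.44).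

How high is this point? The climb comes out as a barrier of 54.6 kcal/mol in electronic energy above the minimum at the reactant end of the path at B3LYP-D3(BJ)/def2-SVP in the gas phase. Beside it stands a barrier of 56.2 kcal/mol in electronic energy above the minimum at the reactant end of the path at ωB97M-V/def2-TZVP//B3LYP-D3(BJ)/def2-SVP in the gas phase.

As to the height, the blind forecast of 47.0 kcal/mol for the barrier in electronic energy above the minimum at the reactant end of the path at B3LYP-D3(BJ)/def2-SVP in the gas phase came out 7.6 kcal/mol too low. On the placing of the saddle point, the blind forecast that the transition state would be central holds: judged by how far the bond changes have come, the transition state is central. What of the shape of the whole path? The forecast that the path would run in one stage holds: the path runs in one stage.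

Last comes the question of timing. Do the two ring bonds go together or one after the other? C3-C8 is half changed at 44% of the stretch of the path in which the bonds change, and C9-C8 is half changed at 49% of that stretch. The blind forecast that C9-C8 would change before C3-C8 along the path has the numbers leaning against it: they put C3-C8 ahead, both here and at the saddle point, though not by enough on every measure for a firm call.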